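Notes to self on the fragmentation `C[CH:2]([C:9]#N)[CH:5](N)[CH:4]=O>>C/[CH:2]=[CH:5]\N.N#[C:9][CH:4]=O`. Start with what sits where in `C[CH:2]([C:9]#N)[CH:5](N)[CH:4]=O`. C2 carries a methyl group and the cyano group, whose carbon is C9. Its neighbour C5 carries the amino group and the aldehyde group, whose carbon is C4. So C9 and C4 hang on adjacent carbons, and C2, C5, C4 and C9 are the reacting atoms. C4-C9 forms. C5-C4 breaks, and C2-C9 breaks as well. C5-C2 rises to a double bond. What comes out is `C/C=C\N`, which keeps the methyl and amino groups, and `N#CC=O`, where the cyano group now sits on the aldehyde carbon. At the transition state the reacting atoms make a ring of four atoms.

What would one say from the drawing alone? The forecaster pictured the amino lone pair as the push behind the change, and it reasoned that the cyano group would leave C2 with negative character on C9. It thought that the aldehyde carbon would then catch this group. The forecaster reasoned that the cyano group has to swing across a small ring, so C2-C9 should loosen before C4-C9 closes. The cleavage of C5-C4 was expected to come behind both, after the cyano group has arrived. The forecaster concluded that the path would run in two stages through one transition state, cyano transfer and then cleavage of the skeleton. It expected the transition state near the midpoint of the transfer and judged that it would be central. With no catalyst and only the amino push as help, the forecaster expected a high barrier.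

Now the computed path, from the reactant end. Conventions once: what follows is electronic energy at B3LYP-D3(BJ)/def2-SVP in the gas phase wherever nothing else is named, with each barrier counted from the minimum at the reactant end of the path. Also, by bond order is meant the Wiberg bond order in the IAO basis, by charge the IAO charge.

The place to look near the start is the gap between the cyano carbon and the aldehyde carbon, set against the two bonds that have to go: at 4% of the stretch of the path in which the bonds change the electronic energy at B3LYP-D3(BJ)/def2-SVP in the gas phase is 26.1 kcal/mol above the minimum at the reactant end of the path, with C4-C9 at 2.19 Å (bond order 0.08), C5-C4 at 1.53 Å (0.94), C2-C9 at 1.59 Å (0.96).

Next question: where is the top, and how high is it? The top of the path corresponds to a barrier of 75.7 kcal/mol in electronic energy above the minimum at the reactant end of the path at B3LYP-D3(BJ)/def2-SVP in the gas phase. A single point on the same geometry yields a barrier of 79.3 kcal/mol in electronic energy above the minimum at the reactant end of the path at ωB97M-V/def2-TZVP//B3LYP-D3(BJ)/def2-SVP in the gas phase. On the height, the blind forecast of 45.0 kcal/mol for the barrier in electronic energy above the minimum at the reactant end of the path at B3LYP-D3(BJ)/def2-SVP in the gas phase came out 30.7 kcal/mol too low. As for where the top lies, the blind forecast that the transition state would be central holds: judged by how far the bond changes have come, the transition state is central.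

Do the bonds change one after the other? For the skeletal bond against the new bond, along the path C5-C4 lags behind C4-C9. Against the other breaking bond the finding is the same kind: along the path C5-C4 lags behind C2-C9. For the two bonds at the cyano carbon, the blind forecast that C2-C9 would change before C4-C9 along the path stays open: the calculation does not settle it. The forecast that the path would run in two stages does not hold: the path has a single stage.

Last, the product end, where the thing to check is how the two fragments stand with respect to each other and what is left of the old bonds: at 96% of the stretch of the path in which the bonds change the electronic energy at B3LYP-D3(BJ)/def2-SVP in the gas phase is 37.1 kcal/mol above the minimum at the reactant end of the path, with C4-C9 at 1.47 Å (bond order 0.99), C5-C4 at 2.24 Å (0.13), C2-C9 at 2.39 Å (0.05).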